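A: The forecaster saw this: `O=S(=O)(c1ccc(cc1)[C@@H](NS(=O)(C(F)(F)F)=O)C)[c:8]1[c:9]([cH:1][c:10]([cH:3][cH:2]1)[O:11][C:12](C)(C)[CH:6]=[CH2:7])S(=O)(c1c(cccc1)F)=O>>c1ccc(S([C:9]2=[C:8]([CH:2]=[CH:3][C:10]([C@@H:1]2[CH2:7][CH:6]=[C:12](C)C)=[O:11])S(=O)(=O)c2ccc(cc2)[C@H](C)NS(=O)(=O)C(F)(F)F)(=O)=O)c(c1)F`.

In kind, the step is a Claisen shift of an allyl aryl ether.

A: The forecaster reasoned that the ring would stop being a benzene ring in the product. It expected the barrier to pay for that loss.

B: What would pull the barrier down?

A: The forecaster argued that the two methyl groups on C12 would weaken the carbon-oxygen bond. It expected them to stabilise developing allyl cation character as well. It thought that the more substituted alkene in the product would help too.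

B: And the two sulfonyl groups?

A: The forecaster reasoned that they would make the ring poor in electrons, and it inferred that the aryloxy fragment would leave more readily.

B: Anything pulling the other way?

A: The forecaster judged that the sulfonyl group on C9 would hinder the approach of C7 to C1.

B: How should the transition state look?

A: The forecaster pictured a dissociative transition state. It expected the tertiary centre and the stabilised aryloxy fragment to stretch C12-O11 strongly. It reasoned that C7-C1 would remain long because bonding to the ring would cost the ring its benzene character and the neighbouring sulfonyl group would hinder it.

B: Read me the drawing itself.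

A: In the reactant, O11 joins C10 of the ring to C12, and C12 carries two methyl groups and the vinyl unit of C6 and C7. The sulfonyl groups stand on C8 and C9. In the product, C7 is bonded to C1, C12 and O11 are no longer bonded, and O11 is a carbonyl oxygen on C10. The side chain there has its double bond at C6-C12.

B: What kind of numbers come next?

A: Behind the structures and energies stands a neural network potential, OrbMol v2.

The zero is the path's first minimum, in gas-phase electronic energy, unless said otherwise.

B: How high does the barrier lie?

A: The computation gives a 31.2 kcal/mol barrier. The path was followed from a single starting conformer.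

The blind guess of 30.0 kcal/mol for the barrier proved 1.2 kcal/mol too low.

B: And the two ends compared?

A: The step carries an 11.0 kcal/mol reaction energy, between the two end minima.

B: What does the ring look like at the saddle point?

A: The Wiberg bond orders were taken from GFN2-xTB.

Around C10 the saddle point shows an O11-C10 bond order of 1.53 at the saddle, a C10-C1 bond order of 1.15 and a C10-C3 bond order of 1.16. Across the ring stand a C3-C2 bond order of 1.61, a C2-C8 bond order of 1.26 and a C8-C9 bond order of 1.49. Beside them comes a C9-C1 bond order of 1.30.

B: The allyl unit?

A: Its bonds show a C7-C6 bond order of 1.48 and a C6-C12 bond order of 1.43.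

B: Now C12-O11.

A: The saddle point has a C12-O11 bond order of 0.17. For the distance, the reactant has C12-O11 of length 1.47 Å at the reactant end of the path, and the saddle point has C12-O11 at 2.31 Å at the saddle.

The forecast of 2.35 Å for C12-O11 was 0.04 Å too long.

B: That leaves C7-C1.

A: The saddle point has a C7-C1 bond order of 0.31. The product has C7-C1 of length 1.58 Å at the product end, and the saddle point has a C7-C1 length of 2.22 Å at the saddle.

The guess of 2.45 Å for C7-C1 ended up 0.23 Å too long. The potential approximates ωB97M-V with def2-TZVPD. To match DFT on similar steps, the energy of the saddle point was lowered by three tenths of a kcal/mol.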